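Student: When somebody quotes the barrier of this rearrangement, which number do they mean?

Start with the structures. In `Fc1cccc([C@@H:8]([CH2:6][CH:9]=[CH2:3])[CH:1]=[CH2:4])c1` the carbon C8 carries the fluorophenyl ring, a vinyl group made of C1 and C4, and an allyl chain that runs through C6 and C9 to C3. In the product `Fc1cccc(/[CH:8]=[CH:1]\[CH2:4][CH2:3][CH:9]=[CH2:6])c1` the C6-C8 bond breaks and C3-C4 forms. C8-C1 rises to a double bond, and so does C9-C6. C1-C4 drops to a single bond, and C3-C9 drops to a single bond as well. At the saddle point the reacting atoms form a ring of six atoms, a chair.

From the structures alone, the forecaster reasoned that the aryl group on C8 would stabilise the partly opened bond and bring the barrier under that of the bare hydrocarbon. It thought that the cis arrangement in the product would cost some of that stabilisation again. For the reaction energy, the forecaster expected conjugation of the ring with the new double bond to pull toward the product. The cis geometry should take back part of that gain, in the forecaster's view.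

Now a convention for the energies: unless something else is named, an energy here is an electronic energy at ωB97M-V/def2-TZVP on geometries from B3LYP-D3(BJ)/def2-SVP in the gas phase, and a barrier is counted from the reactant at its lowest located minimum. With that zero, the saddle point stands for a 39.3 kcal/mol barrier in electronic energy above the reactant at its lowest located minimum at ωB97M-V/def2-TZVP//B3LYP-D3(BJ)/def2-SVP in the gas phase. On the height of the climb, the blind forecast of 32.0 kcal/mol for the barrier in electronic energy above the reactant at its lowest located minimum at ωB97M-V/def2-TZVP//B3LYP-D3(BJ)/def2-SVP in the gas phase lies 7.3 kcal/mol under the calculated value. The blind forecast of -3.0 kcal/mol for the reaction energy in electronic energy between the separate, relaxed molecules of the two sides at ωB97M-V/def2-TZVP//B3LYP-D3(BJ)/def2-SVP in the gas phase lies 1.2 kcal/mol under the calculated value and counts as a hit.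

The starting point of the count can be another one. Taken from the path's own end, the same saddle point means a 38.0 kcal/mol barrier in electronic energy above the minimum at the reactant end of the path at ωB97M-V/def2-TZVP//B3LYP-D3(BJ)/def2-SVP in the gas phase.

Next, keep the geometries and change the level: the barrier in electronic energy above the reactant at its lowest located minimum in the gas phase, always with the saddle point and the minima on both sides as optimised at B3LYP-D3(BJ)/def2-SVP, comes to 31.2 kcal/mol at B3LYP-D3(BJ)/def2-SVP, 36.0 kcal/mol at M06-2X/6-31G(d), 33.4 kcal/mol at PBE0-D3(BJ)/def2-TZVP and 39.3 kcal/mol at ωB97M-V/def2-TZVP. Against the geometry's own level there are two shifts. Set against B3LYP-D3(BJ)/def2-SVP, M06-2X/6-31G(d)//B3LYP-D3(BJ)/def2-SVP raises the barrier, counted from the reactant at its lowest located minimum, by 4.8 kcal/mol, both in electronic energy in the gas phase. For the other functional, set against B3LYP-D3(BJ)/def2-SVP, PBE0-D3(BJ)/def2-TZVP//B3LYP-D3(BJ)/def2-SVP raises the barrier, counted from the reactant at its lowest located minimum, by 2.2 kcal/mol, both in electronic energy in the gas phase.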